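The forecaster thought at once of a shift of the methoxy oxygen. I start from the same drawing, `[H]/[N:9]=[N:8]/C(N)=[C:1](/O)[O:4]C`, and from where it must end, `[H]/[O+]=[C-:1]/C(=[NH2+])[N:8]([NH-:9])[O:4]C`. O4 carries the methyl group and is bonded to C1. C1 also carries the hydroxyl group. The neighbouring carbon bears the amino group and N8. N8 is doubly bonded to N9. I commit to the bookkeeping. C1-O4 breaks. O4-N8 forms. The reacting atoms close a ring of four: C1, the amino-bearing carbon, N8 and O4. The product is drawn with separated formal charges, among them a negative one on N9.

Now the forecast. The forecaster reasoned that a ring of four atoms would give poor overlap for a migrating oxygen. It reasoned that N8 would be a reluctant place for a new bond, since density would have to be pushed out onto N9. The forecaster judged that the charge-separated product should lie high in energy, so the step should be strongly uphill. From an uphill step the forecaster inferred a high barrier and a late transition state. It expected the carbon-oxygen bond to be stretched close to breaking there, and it expected the oxygen-nitrogen bond to be the shorter of the two.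

I go through the items one by one, geometry at the start. The old bond begins as C1-O4 at 1.34 Å at the reactant end of the path. At the saddle point the calculation gives C1-O4 at 2.38 Å at the transition state. On this length, the forecast of 2.00 Å for C1-O4 is 0.38 Å shorter than the calculated value. I move to the new bond. The calculation gives O4-N8 at 1.61 Å, and the path ends with O4-N8 at 1.39 Å at the product end of the path. On this length, the blind forecast of 1.80 Å for O4-N8 at the transition state is 0.19 Å longer than the calculated value.

Next question: how high is the saddle point? I need a convention for that: energies are given in electronic energy at ωB97M-V/def2-TZVP//B3LYP-D3(BJ)/def2-SVP in the gas phase, unless something else is named, and a barrier is counted from the minimum at the reactant end of the path. The calculation gives a reaction energy in electronic energy between the minima at the two ends of the path at ωB97M-V/def2-TZVP//B3LYP-D3(BJ)/def2-SVP in the gas phase that comes to 78.6 kcal/mol. For the climb itself the calculation gives a barrier of 90.7 kcal/mol in electronic energy above the minimum at the reactant end of the path at ωB97M-V/def2-TZVP//B3LYP-D3(BJ)/def2-SVP in the gas phase. On the barrier, the blind forecast of 56.0 kcal/mol for the barrier in electronic energy above the minimum at the reactant end of the path at ωB97M-V/def2-TZVP//B3LYP-D3(BJ)/def2-SVP in the gas phase lies 34.7 kcal/mol under the calculated value.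

What remains is where the saddle point stands between the two ends. I want bond orders for that, and a word on what they are: bond orders are Wiberg bond orders in the IAO basis and charges are IAO charges, at B3LYP-D3(BJ)/def2-SVP. The calculation finds C1-O4 with a bond order of 0.14 at the transition state and O4-N8 with a bond order of 0.62. As shares of the whole change, C1-O4 has made 87% of its change in bond order, and O4-N8 has made 66% of its change in bond order. On average the two forming and breaking bonds stand at 76% of their change in bond order. On the position along the path, the blind forecast that the transition state would be late holds: this is a late transition state.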